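Which bonds have to be made and broken in `C[CH2:9][c:8]1[n:4][o:3][c:5](=O)[o:2]1>>C[CH2:9][N:4]=[C:8]=[O:2].O=[C:5]=[O:3]`?

As drawn, from left to right, this step is a loss of carbon dioxide from a dioxazolone to an isocyanate (the Lossen type).

One bond forms, C9-N4. Three bonds break: C9-C8, N4-O3 and C5-O2.

What does the left side hold? A single molecule, `C[CH2:9][c:8]1[n:4][o:3][c:5](=O)[o:2]1`, with a five-membered ring. The ring runs C8, N4, O3, C5, O2, and O2 closes it back to C8. An ethyl group stands on C8, attached through its methylene carbon C9. C5 carries a carbonyl oxygen outside the ring.

What does the right side hold? Two molecules. The first is the isocyanate `C[CH2:9][N:4]=[C:8]=[O:2]`, an open chain in which C8 stands between N4 and O2, with the ethyl group now on N4. The second is carbon dioxide, `O=[C:5]=[O:3]`, in which C5 stands between O3 and the former carbonyl oxygen.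

What becomes of the ring's remaining single bonds to oxygen? C8-O2 rises to a double bond. O3-C5 rises to a double bond.

A single level serves throughout, B3LYP-D3(BJ)/def2-SVP in the gas phase, for geometries and harmonic frequencies too; for both reaction energies the reactant side's energy is taken off the product side's: a difference between the separate, relaxed molecules of the two sides; the class is one in which one molecule becomes two; each species counts as an ideal gas at 1 atm, 298.15 K.

A correction of -14.4 kcal/mol leads from this step's reaction energy of -39.2 kcal/mol in electronic energy to -53.6 kcal/mol in free energy.

-13.2 kcal/mol is the entropy term by itself: splitting one molecule into two trades vibration for translation and rotation; the rest of the correction, -1.2 kcal/mol, is zero-point energy and thermal enthalpy.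

Leaving the class aside and counting all 8,144 computed steps in which one molecule becomes two, none larger than 24 non-hydrogen atoms, -15.1 kcal/mol is the median correction, and from -17.1 kcal/mol to -13.3 kcal/mol lie four in five; without a class to go by, the estimate is the electronic reaction energy less 15.1 kcal/mol, give or take 2.0 kcal/mol. That margin comes from the steps counted, most of which lose a small molecule, and does not hold for every class: many steps that split a molecule take off about 18 kcal/mol.

For the 256 steps counted in this class alone the correction has a median of -14.1 kcal/mol and spans -14.6 kcal/mol to -13.7 kcal/mol in four cases of five; this step's own correction lies inside that range.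

The class's rule gives a further step's reaction energy in free energy as its electronic reaction energy less 14.1 kcal/mol, give or take 0.5 kcal/mol (how far that range reaches from its median); neither margin says how accurate a reaction energy is at this level: each measures the spread of the correction.

This step by the coarser rule: -54.3 kcal/mol, against -53.6 kcal/mol from the calculation, a gap of 0.7 kcal/mol, inside that rule's margin of 2.0 kcal/mol.

The class's rule yields -39.2 kcal/mol less 14.1 kcal/mol, that is -53.3 kcal/mol, and leaves 0.3 kcal/mol to the computed -53.6 kcal/mol: inside the class's margin of 0.5 kcal/mol; here the class's rule comes nearer.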